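`[H]/N=C(OC)/[N:4]=[CH:5]\C`

Question: what does exchanging the imino(methoxy)methyl group on N4 for a carbamoyl group do to the barrier of the shift of H5 from C5 to N4?

Read the structures as drawn. The imino(methoxy)methyl member is `[H]/N=C(OC)/[N:4]=[CH:5]\C>>[H]/N=C(OC)/[NH+:4]=[C-:5]\C`, and the carbamoyl member is `C/[CH:5]=[N:4]\C(N)=O>>C/[C-:5]=[NH+:4]\C(N)=O`. In both reactants C5 carries a methyl group and H5 and is doubly bonded to N4. In both products the former H5 sits on N4, which has a formal positive charge, and C5 has a formal negative charge. Between reactant and product C5-H5 breaks and N4-H5 forms. The reacting atoms H5, C5 and N4 form a ring of three atoms at the transition state. The varied group sits directly on N4, the atom that receives the new bond. In one member its carbon bears an imino nitrogen and a methoxy oxygen. In the other that carbon bears a carbonyl oxygen and an amino group. The methyl group on C5 is common to both.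

The forecaster reasoned that the comparison would come down to how the group on N4 treats the reactant relative to the product. The forecaster thought that the carbonyl of the carbamoyl group would draw on the lone pair of N4 and would stabilise that reactant. It reasoned that this stabilisation would be gone in the product, and that a carbonyl next to a positive nitrogen would be an unfavourable neighbour. The forecaster judged that the other group, which it mistakenly took to be fed by both its own oxygen and nitrogen (the methoxy oxygen donates, but the imino nitrogen withdraws), would take less from N4 and would suit a cationic nitrogen better. The forecaster expected the imino(methoxy)methyl member to have the lower barrier, by a clear margin.

A word on conventions: unless something else is named, an energy here is an electronic energy at B3LYP-D3/TZVP in the gas phase, and a barrier is counted from the reactant as the data set optimised it on its own. The energies are the RGD1 data set's own, at B3LYP-D3/TZVP; the set assigned each saddle point to its reaction with a trained classifier and reports no path followed from any of them at a DFT level; bond orders and charges are ours, at B3LYP-D3(BJ)/def2-SVP on the data set's geometries. On which member comes out below: the blind forecast that the imino(methoxy)methyl member would have the lower barrier does not hold: the barrier in electronic energy at B3LYP-D3/TZVP in the gas phase (above the reactant as the data set optimised it on its own) for the carbamoyl member, 83.2 kcal/mol, is lower than that for the imino(methoxy)methyl member, 87.8 kcal/mol. As to the size of the gap, the blind forecast of 3.0 kcal/mol for the gap by which the imino(methoxy)methyl member would lie below the other, both barriers taken in electronic energy at B3LYP-D3/TZVP in the gas phase (above the reactant as the data set optimised it on its own), came out 7.6 kcal/mol too large. Set side by side in the calculation, the barrier in electronic energy at B3LYP-D3/TZVP in the gas phase (above the reactant as the data set optimised it on its own) of the imino(methoxy)methyl member lies 4.6 kcal/mol above that of the carbamoyl member.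

Now the two saddle points. For what follows, by bond order is meant the Wiberg bond order in the IAO basis, by charge the IAO charge, at B3LYP-D3(BJ)/def2-SVP on the data set's geometries. Taking the two changing bonds to H5 and the charges on their atoms, the two members are about the same in the N4-H5 distance, the C5-H5 distance, the charge on C5 and the charge on H5, all at the transition state. The group stands on N4. Its charge is the next thing to ask about: the computed structures show N4 with a charge of -0.35 e at the transition state of the imino(methoxy)methyl member and N4 with a charge of -0.37 e at the transition state of the carbamoyl member. On the position of the saddle point between the two sides, the transition state is central in both members. For the products, the reaction energy in electronic energy at B3LYP-D3/TZVP in the gas phase (between the molecules of the two sides, each as the data set optimised it on its own) for the imino(methoxy)methyl member, 39.6 kcal/mol, is lower than that for the carbamoyl member, 41.5 kcal/mol.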